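How far along its path does the saddle point of the step `O=c1o[cH:2][cH:4][cH:9][cH:1]1.N#Cc1ccc([CH:3]=[CH2:7])cc1>>N#Cc1ccc([C@@H:3]2[C@@H:2]3OC(=O)[C@@H:1]([CH:9]=[CH:4]3)[CH2:7]2)cc1` lie, and where does that place the step among its like?

Two bonds have to be made, and they join the two molecules: C1-C7 forms and C2-C3 forms. No bond breaks outright as drawn, and the remaining changes are changes of order inside each molecule. With the pyrone drawn with localised double bonds, C1-C9 and C4-C2 are its double bonds and C9-C4 is the single bond between them. C1-C9 drops to a single bond, C4-C2 drops to a single bond, and C9-C4 rises to a double bond. In the alkene, C7-C3 drops to a single bond. As drawn, from left to right, this step is a Diels-Alder reaction of a 2-pyrone with an alkene.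

The first molecule, `O=c1[cH:1][cH:9][cH:4][cH:2]o1`, is a ring of six atoms: a ring oxygen, a carbonyl carbon, and the four carbons C2, C4, C9 and C1 in a row. The ring oxygen and the carbonyl carbon make up a lactone group. C2 is bonded to the ring oxygen and C1 is bonded to the carbonyl carbon, so the two ends of the row carry different neighbours. Each of the four carbons bears one hydrogen. The second molecule, `[CH2:7]=[CH:3]c1ccc(C#N)cc1`, is a vinyl group on a benzene ring, with a cyano group para to it. C7 is the methylene end of the vinyl group, and C3 bears one hydrogen and the aryl ring.

The new bonds pair these ends in one way: C2, next to the ring oxygen, bonds to C3, which bears the aryl ring, and C1, next to the carbonyl carbon, bonds to the methylene carbon C7. In the product, `N#Cc1ccc([C@H:3]2[CH2:7][C@@H:1]3[CH:9]=[CH:4][C@H:2]2OC3=O)cc1`, C1 and C2 are bridgeheads joined by three bridges of two atoms each. One bridge is the lactone group, one holds the double bond C9-C4, and one is C7-C3, with the aryl ring on C3. The atoms C1, C7, C3, C2, C4 and C9 make up a carbocycle of six atoms. The bonds of the cyano group and of the lactone group stay as drawn.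

Counted from the complex of the two partners, the energies are electronic, at B3LYP-D3(BJ)/def2-SVP in the gas phase; how far a bond has come is measured by the share made of its change in Wiberg bond order from end to end of the path. 22.8 kcal/mol is the barrier, -14.9 kcal/mol the reaction energy. The saddle point has C1-C7 at 2.12 Å (bond order 0.45) and C2-C3 at 2.26 Å (bond order 0.35). 42%: so far, on the mean, the two forming bonds have come at the saddle point; over 32 steps of the class, computed alike, the median is 40%, and the middle eight tenths run from 37% to 42%: this step lies at the upper edge of that span, within a point of its end. Cut in two at their median reaction energy, -13.6 kcal/mol, these steps part so: the more downhill half has its saddle points at a median of 40%, the other half at 42%: in this class the bonds have come less far at the saddle points of the more downhill steps; this step is of the more downhill half. Three classes, computed alike and ordered by their median reaction energies, each with that median and, behind it, the median of how far the bonds have come at its saddle points: a Diels-Alder reaction, 3,859 steps: -34.9 kcal/mol, 35%; this step's class, 32 steps: -13.6 kcal/mol, 40%; a 1,5-electrocyclisation of a vinyldiazo compound to a 3H-pyrazole, 70 steps: -2.4 kcal/mol, 41%. Within 3 points of the median of this step's class: there lie eight of ten or more of its steps, and so much a next step of the class has to allow for; less far the more downhill that next step is. On the same geometries the more reliable ωB97M-V/def2-TZVP gives this step a reaction energy of -22.5 kcal/mol. At ωB97M-V/def2-TZVP the median reaction energy for this step's class would be about -21 kcal/mol in place of -13.6 kcal/mol. At ωB97M-V/def2-TZVP the median reaction energy for the 1,5-electrocyclisation of a vinyldiazo compound to a 3H-pyrazole would be about -9 kcal/mol in place of -2.4 kcal/mol.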